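The labelled drawing `C[C@:7]1(F)[CH:2]=[CH:5][C:8]1=O` shows a four-membered ring of carbon atoms: C7, C2, C5 and C8. C7 carries a methyl group and a fluorine atom, and it is a stereocentre as drawn. C8 carries the carbonyl oxygen and no other substituent. C2 and C5 each carry one hydrogen and are joined by the ring double bond. C5 lies next to C8 and C2 lies next to C7, so each end of the C8-C7 bond has one ring neighbour that takes part in the reaction.

The step as drawn is `C[C@:7]1(F)[CH:2]=[CH:5][C:8]1=O>>C/[C:7](F)=[CH:2]\[CH:5]=[C:8]=O`. C8-C7 breaks and the ring opens. In the same step C5-C2 drops to a single bond, C2-C7 rises to a double bond and C8-C5 rises to a double bond. No atom enters or leaves, and the four-membered ring is gone in the product, an open chain that ends in a ketene unit at C8. C7 is a stereocentre in the reactant and an alkene carbon in the product.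

The fork lies at the new alkene. Both paths start from the same reactant and change the same bonds, and they go by the name of the alkene they produce: the E-alkene path ends at `C/C(F)=C\C=C=O` and the Z-alkene path at `C/C(F)=C/C=C=O`. The two products differ in how the methyl group and the fluorine atom are arranged across the new double bond. How high is the barrier on each path? What is there at the two transition states to tell them apart? And what do the two products show in energy against the reactant?

This discussion keeps to the computed structures and energies of these two paths. For the energies that come next, the level is ωB97M-V/def2-TZVP//B3LYP-D3(BJ)/def2-SVP in the gas phase, the energies are given in electronic energy and a barrier is counted from the reactant at its lowest located minimum, unless something else is named. Setting the two paths side by side, the calculation finds that from the Z-alkene path to the E-alkene path the barrier in electronic energy above the reactant at its lowest located minimum at ωB97M-V/def2-TZVP//B3LYP-D3(BJ)/def2-SVP in the gas phase goes down by 8.6 kcal/mol, from 37.2 kcal/mol to 28.6 kcal/mol. In the verdict on the barriers, the E-alkene path is favoured over the Z-alkene path, of the paths computed.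

What tells the two saddle points apart? The places to look are the bond that breaks and the two atoms at its ends, and for these quantities the bond orders are of Wiberg's kind, in the IAO basis and the charges are IAO charges, at B3LYP-D3(BJ)/def2-SVP. The two paths are about the same in the C8-C7 distance, the charge on C8 and the charge on C7, all at the transition state. A further question concerns where each saddle point stands between reactant and product, and here the transition state is central in both paths.

The two open chains are the next thing to set side by side. The reaction energy in electronic energy between the reactant and the product, each at its lowest located minimum at ωB97M-V/def2-TZVP//B3LYP-D3(BJ)/def2-SVP in the gas phase on the Z-alkene path, -5.3 kcal/mol, is lower than that on the E-alkene path, -3.3 kcal/mol. For the reader who wants the barriers from the calculation that supplied the geometries, the barrier in electronic energy above the reactant at its lowest located minimum at B3LYP-D3(BJ)/def2-SVP in the gas phase on the Z-alkene path, 33.1 kcal/mol, is higher than that on the E-alkene path, 24.6 kcal/mol.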